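`N[CH:3]([C-:1]=[NH2+:6])[C:5](=O)O`

Let me take stock of the bonds. C5-C1 forms. C5-C3 breaks. That is the whole skeleton change, and I write the step out to see it: `N[CH:3]([C-:1]=[NH2+:6])[C:5](=O)O>>N/[CH:3]=[C:1](/[C:5](=O)O)[NH2:6]`.

I start from `N[CH:3]([C-:1]=[NH2+:6])[C:5](=O)O`. C3 carries an amino group, one hydrogen, the carboxylic acid carbon C5, and C1. C1 is drawn with a negative formal charge and a double bond to N6. N6 is drawn with a positive formal charge and two hydrogens. C1 has nothing else on it.

Now the product, `N/[CH:3]=[C:1](/[C:5](=O)O)[NH2:6]`. C5 sits on C1. C3 keeps its amino group and its hydrogen. The formal charges are gone from the drawing.

What about the other two bonds? N6-C1 drops to a single bond. C3-C1 rises to a double bond. Four bonds change, then, and no hydrogen moves.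

So the acid group walks from one carbon to its neighbour. C5 leaves C3 and lands on C1, and C3 and C1 stay joined throughout. At the saddle point the reacting atoms C1, C3 and C5 form a ring of three atoms.

The saddle point and the minima on both sides of it were optimised at B3LYP-D3(BJ)/def2-SVP in the gas phase. Every other level I look at is a single point on those same structures.

I need a convention before any energy appears: unless something else is named, an energy here is an electronic energy at B3LYP-D3(BJ)/def2-SVP in the gas phase, and a barrier is counted from the minimum at the reactant end of the path.

My questions are these. How high is the barrier for this shift? How much does that number move when the level changes? Which way does it move each time?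

I begin with the dispersion term, the change closest to home. The calculation gives a plain answer: at B3LYP-D3(BJ)/def2-SVP, in electronic energy, the D3(BJ) dispersion term moves the barrier, counted from the minimum at the reactant end of the path, by 0.2 kcal/mol, which counts as about the same.

Next I change the level and keep the structures. For the second level, going from B3LYP-D3(BJ)/def2-SVP to M06-2X/def2-TZVP//B3LYP-D3(BJ)/def2-SVP, in electronic energy in the gas phase, moves the barrier, counted from the minimum at the reactant end of the path, by 0.7 kcal/mol, which counts as about the same.

Then the third level, on the same structures again. Here going from B3LYP-D3(BJ)/def2-SVP to ωB97M-V/def2-TZVP//B3LYP-D3(BJ)/def2-SVP, in electronic energy in the gas phase, raises the barrier, counted from the minimum at the reactant end of the path, by 2.8 kcal/mol.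

Those are the shifts. Now I want the barriers themselves, in the same order of levels. According to the calculation, the barrier in electronic energy above the minimum at the reactant end of the path in the gas phase, always with the saddle point and the minima on both sides as optimised at B3LYP-D3(BJ)/def2-SVP, comes to 22.0 kcal/mol at B3LYP-D3(BJ)/def2-SVP, 21.8 kcal/mol at B3LYP/def2-SVP, 22.6 kcal/mol at M06-2X/def2-TZVP and 24.7 kcal/mol at ωB97M-V/def2-TZVP.

One thing is left: where does the path end, counted between its two minima? I take the reaction energies in the same order. At the geometry's own level the calculation gives a reaction energy in electronic energy between the minima at the two ends of the path at B3LYP-D3(BJ)/def2-SVP in the gas phase that comes to -42.9 kcal/mol. Next the calculation gives a reaction energy in electronic energy between the minima at the two ends of the path at B3LYP/def2-SVP//B3LYP-D3(BJ)/def2-SVP in the gas phase that comes to -43.0 kcal/mol. The second level yields a reaction energy in electronic energy between the minima at the two ends of the path at M06-2X/def2-TZVP//B3LYP-D3(BJ)/def2-SVP in the gas phase that comes to -41.0 kcal/mol. The third level yields a reaction energy in electronic energy between the minima at the two ends of the path at ωB97M-V/def2-TZVP//B3LYP-D3(BJ)/def2-SVP in the gas phase that comes to -38.2 kcal/mol.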